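On seeing the two structures, the forecaster thought of a three-atom dipole adding across a ring double bond. It reasoned, mistakenly, that the carbon end of the dipole would be the keener nucleophile of the two termini; in a nitrile oxide that is the oxygen end. The forecaster judged that the carbonyl group next door would make the alkene a somewhat readier acceptor than a plain olefin, so the climb was expected to stay moderate. Against that, the forecaster argued that the new quaternary carbon beside bromine and carbonyl would push the dipole back a little, and it guessed the barrier somewhat upward on that account. The forecaster pictured the carbon-carbon contact as the tighter one, and it thought the oxygen-carbon contact would stay clearly longer. The forecaster reasoned that trading a pi bond and a dipole for two sigma bonds should release a lot of energy, so the saddle point was expected to come early with both new bonds still long.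

Now let us put the drawing on the board and walk through it. To fix names, partner A is `[CH:2]#[N+:5][O-:4]`, which bears C2, O4 and N5, and partner B is `O=C1CC[CH:8]=[C:9]1Br`, which bears C8 and C9. The labelled reaction is `[CH:2]#[N+:5][O-:4].O=C1CC[CH:8]=[C:9]1Br>>O=C1CC[C@H:8]2[O:4][N:5]=[CH:2][C@@:9]12Br`. Reading it off, C2-C9 forms and O4-C8 forms, and the product `O=C1CC[C@H:8]2[O:4][N:5]=[CH:2][C@@:9]12Br` carries a new isoxazoline ring fused onto the cyclopentanone. C9 is the carbon that bears the bromine and sits next to the carbonyl carbon; C8 is its neighbour across the double bond. At the transition state the reacting atoms form a ring of five atoms.

We start with geometry. The optimised saddle point has C2-C9 measuring 2.17 Å at the transition state. On that distance, the forecast of 2.20 Å for C2-C9 came out 0.03 Å too long, which counts as a hit. For the other contact we find O4-C8 measuring 2.23 Å. The forecast of 2.32 Å for O4-C8 came out 0.09 Å too long, which counts as a hit. At the end of the path these contacts settle into C2-C9 measuring 1.50 Å at the product end of the path and O4-C8 measuring 1.45 Å.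

How far have the bonds come at the saddle point? A word on definitions before we answer: the charges are IAO charges and the bond orders are of Wiberg's kind, in the IAO basis, at B3LYP-D3(BJ)/def2-SVP. In those terms, C2-C9 stands at 31% of its change in bond order at the transition state, and O4-C8 stands at 29% of its change in bond order. The bonds inside the two partners can be read beside them: the calculation shows a C2-N5 bond order of 2.16, a C9-C8 bond order of 1.50 and an N5-O4 bond order of 1.40. Concerning where the saddle point lies along the path, the blind forecast that the transition state would be early holds: the saddle point is early.

What does it cost each partner to get there? For the energies we need a convention: barriers are counted from the separated molecules; unless something else is named they are given in electronic energy, in the gas phase, at M06-2X/def2-TZVP//B3LYP-D3(BJ)/def2-SVP. Splitting the climb into its parts, the 20.9 kcal/mol of electronic energy to distort partner A, the 6.3 kcal/mol of electronic energy to distort partner B and the electronic interaction energy of -16.9 kcal/mol between them add up to the barrier of 10.3 kcal/mol in electronic energy above the separated molecules at B3LYP-D3(BJ)/def2-SVP in the gas phase. Between the two shares, the electronic distortion energy of partner B at B3LYP-D3(BJ)/def2-SVP in the gas phase, 6.3 kcal/mol, is smaller than that of partner A, 20.9 kcal/mol.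

That leaves the height of the climb itself. Our reference number is a 17.2 kcal/mol barrier in electronic energy above the separated molecules at M06-2X/def2-TZVP//B3LYP-D3(BJ)/def2-SVP in the gas phase. As to the height, the blind forecast of 13.5 kcal/mol for the barrier in electronic energy above the separated molecules at M06-2X/def2-TZVP//B3LYP-D3(BJ)/def2-SVP in the gas phase came out 3.7 kcal/mol too low.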